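Start with the bonds that have to be made and broken in this reaction: `C[CH:7]=[C:4]=O.CC(Cl)=[C:3]=[O:9]>>C/C(Cl)=[C:3]1\[C@@H:7](C)[C:4](=O)[O:9]1`. The step drawn here, read from left to right, is a [2+2] cycloaddition of two ketenes to a 4-alkylidene beta-lactone (the diketene type). Which bonds are new? Two bonds form, C7-C3 and C4-O9, and each of them joins one molecule to the other. And what has to break? As drawn, neither molecule loses a bond outright, and the change on that side is one of order. C7-C4 drops to a single bond, and C3-O9 drops to a single bond.

Now look at the partners. Take `C[CH:7]=[C:4]=O`: its ketene unit runs from C7 through C4 to an oxygen atom. C7 carries a methyl group and a hydrogen, and C4 carries nothing beyond C7 and that oxygen. What does `CC(Cl)=[C:3]=[O:9]` bring? Its ketene unit runs from an unlabelled carbon through C3 to O9. That unlabelled carbon carries a chlorine atom and a methyl group, and its double bond to C3 is drawn on both sides of the arrow.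

Which part of each ketene reacts, then? In the methyl-bearing partner it is the carbon-carbon double bond, C7-C4. In the chlorine-bearing partner it is the carbon-oxygen double bond, C3-O9.

What is new in `C/C(Cl)=[C:3]1/[O:9][C:4](=O)[C@@H:7]1C`? It has a four-membered ring of C3, C7, C4 and O9. C4 now bears O9 as well as its carbonyl oxygen, and C3 bears O9 and C7 alongside the double bond to the chlorine-bearing carbon. C7, with its methyl group and hydrogen, is drawn as a defined stereocentre.

Barriers from the separated molecules, in electronic energy, in the gas phase, on geometries optimised at B3LYP-D3(BJ)/def2-SVP. +2.1 kcal/mol: by so much this step's barrier moves from B3LYP-D3(BJ)/def2-SVP, 12.0 kcal/mol, to ωB97M-V/def2-TZVP, 14.1 kcal/mol. The class's own record, 266 steps computed alike: a median move of +2.4 kcal/mol, eight of ten from +0.7 kcal/mol to +3.4 kcal/mol: this step lies inside that span. A next step of this class computed alike: its barrier at B3LYP-D3(BJ)/def2-SVP plus the class's median, give or take 1.7 kcal/mol, is what to expect at ωB97M-V/def2-TZVP: it held in eight of ten or more of these steps. Tried on this step: 14.4 kcal/mol expected, 14.1 kcal/mol found at ωB97M-V/def2-TZVP: off by 0.3 kcal/mol, inside the allowance.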